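Notes to self on `CC(=O)O/[CH:1]=[CH:7]/[CH2:9][O:3][C:4](C)=[CH2:5]>>CC(=O)O[C@H:1]([CH2:5][C:4](C)=[O:3])[CH:7]=[CH2:9]`. Start with what is drawn in `CC(=O)O/[CH:1]=[CH:7]/[CH2:9][O:3][C:4](C)=[CH2:5]`. C4 carries a methyl group and sits between O3 and the methylene end C5. On the other side O3 is bonded to the methylene carbon C9. C9 is joined to C7. C7 is doubly bonded to C1, and C1 carries the acetoxy group. The product is `CC(=O)O[C@H:1]([CH2:5][C:4](C)=[O:3])[CH:7]=[CH2:9]`. C5-C1 forms and O3-C9 breaks. C4-O3 rises to a double bond and C9-C7 rises to a double bond. C5-C4 drops to a single bond and C7-C1 drops to a single bond. At the transition state the reacting atoms form a ring of six atoms, in the boat shape.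

What would one say with only the structures in hand? The forecaster reasoned that a ketone replacing an enol ether should pay off strongly. It reasoned that the acetoxy group would lose its conjugation with the alkene, and that an internal alkene would be traded for a terminal one. It expected these two losses to trim the energy released. For the barrier, the forecaster thought the oxygen substituent on C1 might help somewhat, and it thought the methyl on C4 would hardly matter. It expected a boat to cost extra over a chair, since the staggered overlap would be lost.

Now the numbers, convention up front: unless something else is named, an energy here is an electronic energy at ωB97M-V/def2-TZVP on geometries from B3LYP-D3(BJ)/def2-SVP in the gas phase, and a barrier is counted from the reactant at its lowest located minimum. For this saddle point the calculation finds a barrier in electronic energy above the reactant at its lowest located minimum at ωB97M-V/def2-TZVP//B3LYP-D3(BJ)/def2-SVP in the gas phase that comes to 34.3 kcal/mol. On the height of the climb: the blind forecast of 33.0 kcal/mol for the barrier in electronic energy above the reactant at its lowest located minimum at ωB97M-V/def2-TZVP//B3LYP-D3(BJ)/def2-SVP in the gas phase was 1.3 kcal/mol too low, which counts as a hit. The blind forecast of -17.0 kcal/mol for the reaction energy in electronic energy between the separate, relaxed molecules of the two sides at ωB97M-V/def2-TZVP//B3LYP-D3(BJ)/def2-SVP in the gas phase was 3.3 kcal/mol too high.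

The same saddle point gives other numbers once the kind of energy changes. Zero-point energy is the vibrational energy that a molecule keeps even in its lowest vibrational state. Adding it matters here: going from electronic energy to electronic energy with zero-point energy at B3LYP-D3(BJ)/def2-SVP in the gas phase lowers the barrier, counted from the reactant at its lowest located minimum, by 1.6 kcal/mol. Next in line is the enthalpy: going from electronic energy to enthalpy at B3LYP-D3(BJ)/def2-SVP in the gas phase lowers the barrier, counted from the reactant at its lowest located minimum, by 2.0 kcal/mol. With the harmonic free energy one gets a barrier in free energy (harmonic, 1 atm) above the reactant at its lowest located minimum at ωB97M-V/def2-TZVP//B3LYP-D3(BJ)/def2-SVP in the gas phase that comes to 33.9 kcal/mol. Treating the low modes after Grimme leaves a barrier in free energy (low modes after Grimme, 1 atm) above the reactant at its lowest located minimum at ωB97M-V/def2-TZVP//B3LYP-D3(BJ)/def2-SVP in the gas phase that comes to 33.4 kcal/mol. Switching the standard state of that last one yields a barrier in free energy (low modes after Grimme, 1 M) above the reactant at its lowest located minimum at ωB97M-V/def2-TZVP//B3LYP-D3(BJ)/def2-SVP in the gas phase that comes to 33.4 kcal/mol.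

Last point to keep straight is the starting point of the count. Counting from the other available zero, the computed result is a barrier in electronic energy above the minimum at the reactant end of the path at ωB97M-V/def2-TZVP//B3LYP-D3(BJ)/def2-SVP in the gas phase that comes to 33.6 kcal/mol.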